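Let's begin at the board with two molecules, `C[N:4]=[N+:6]=[N-:2]` and `C[C:5](C)=[CH:7]C(=O)N(C)C`. What do you see in the azide? A chain of three nitrogens: N4 carries the methyl group, N6 stands in the middle, and N2 is the terminal atom. And in the alkene? The double bond C5-C7 has two methyl groups on C5, and on C7 a hydrogen and the carbonyl of the dimethylamide group.

The two ends of the azide, N4 and N2, can meet the two alkene carbons in two ways, and you need to keep both in view. Call the carbon with the dimethylcarbamoyl group C7 throughout. On the terminal-nitrogen path, C7 bonds to N2: `C[N:4]=[N+:6]=[N-:2].CN(C)C(=O)[CH:7]=[C:5](C)C>>CN(C)C(=O)[C@H:7]1[N:2]=[N:6][N:4](C)[C:5]1(C)C`. Here N4-C5 and N2-C7 form. On the substituted-nitrogen path, C7 bonds to N4, the nitrogen with the methyl group: `C[N:4]=[N+:6]=[N-:2].CN(C)C(=O)[CH:7]=[C:5](C)C>>CN(C)C(=O)[C@@H:7]1[N:4](C)[N:6]=[N:2][C:5]1(C)C`. Now N4-C7 and N2-C5 form.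

Either way two bonds form and a ring of five atoms closes, with N2, N6, N4, C5 and C7 as its members. C5-C7 drops to a single bond, and so does N4-N6. Compare the products. In `CN(C)C(=O)[C@H:7]1[N:2]=[N:6][N:4](C)[C:5]1(C)C`, C7 stands beside N2 and C5 beside N4; in `CN(C)C(=O)[C@@H]1N(C)N=NC1(C)C`, the two carbons have changed places.

What is open, then? How long are the new bonds at each transition state? How high is each barrier? And in what do the two transition states differ?

Take the terminal-nitrogen case. Here you meet N4-C5 at 2.11 Å and N2-C7 at 2.20 Å at the transition state of the dimethylcarbamoyl-bearing carbon at terminal nitrogen path. Now look at its rival, where you meet N4-C7 at 2.16 Å and N2-C5 at 2.06 Å at the transition state of the dimethylcarbamoyl-bearing carbon at substituted nitrogen path. In both transition states the reacting atoms form a ring of five atoms, and both are s-cis: the carbonyl group on C7 has its oxygen on the same side of its bond to C7 as the double bond C5-C7.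

Now for the energies, and one convention goes first: unless something else is named, barriers are counted from the separated molecules and given in electronic energy, in the gas phase, at ωB97M-V/def2-TZVP//B3LYP-D3(BJ)/def2-SVP. What do the two barriers come to? From the dimethylcarbamoyl-bearing carbon at terminal nitrogen path to the dimethylcarbamoyl-bearing carbon at substituted nitrogen path the barrier in electronic energy above the separated molecules at ωB97M-V/def2-TZVP//B3LYP-D3(BJ)/def2-SVP in the gas phase goes up by 1.1 kcal/mol, from 18.2 kcal/mol to 19.3 kcal/mol. And the verdict on the pair? The dimethylcarbamoyl-bearing carbon at terminal nitrogen path is favoured over the dimethylcarbamoyl-bearing carbon at substituted nitrogen path, of the paths computed.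

Next, ask what sets the two transition states apart. You need one more convention to read them: the charges are IAO charges and the bond orders are of Wiberg's kind, in the IAO basis, at B3LYP-D3(BJ)/def2-SVP. How far have N4-C5 and N2-C7 come? N4-C5 and N2-C7 are about equally far along at the transition state of the dimethylcarbamoyl-bearing carbon at terminal nitrogen path. Where do the two saddle points stand along their paths? The transition state is early in both paths. What about the two end nitrogens of the azide? The two paths are about the same in the charge on N4 and the charge on N2, all at the transition state.

Turn to the alkene carbons, then. One transition state carries a charge of 0.11 e on C5 at the transition state of the dimethylcarbamoyl-bearing carbon at terminal nitrogen path and a charge of -0.22 e on C7. The other carries a charge of 0.06 e on C5 at the transition state of the dimethylcarbamoyl-bearing carbon at substituted nitrogen path and a charge of -0.18 e on C7.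

Now the two ring products. The reaction energy in electronic energy between the separate, relaxed molecules of the two sides at ωB97M-V/def2-TZVP//B3LYP-D3(BJ)/def2-SVP in the gas phase on the dimethylcarbamoyl-bearing carbon at substituted nitrogen path, -31.0 kcal/mol, is lower than that on the dimethylcarbamoyl-bearing carbon at terminal nitrogen path, -29.4 kcal/mol.

Finally, return to the barriers and look at them with the method that built the geometries: the barrier in electronic energy above the separated molecules at B3LYP-D3(BJ)/def2-SVP in the gas phase on the dimethylcarbamoyl-bearing carbon at substituted nitrogen path, 13.4 kcal/mol, is higher than that on the dimethylcarbamoyl-bearing carbon at terminal nitrogen path, 12.1 kcal/mol.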